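Note to self, one step to keep straight: `C[Si](C)(C)[C:11](/[CH:3]=[CH:10]\[CH:5]=[CH:8]/[CH3:9])=[CH:1]\Cl>>C[Si](C)(C)/[C:11](=[CH:3]/[CH:10]=[CH:5]\[CH:8]=[CH2:9])[CH2:1]Cl`.

The forecaster thought of the chain as a triene that would have to twist into a helix before its two ends could reach each other. It reasoned that the all-cis reactant would allow that approach, with the hydrogen bridging the gap between the ends.

Now the drawing, read plainly. Seven carbons make up the chain, in the order C9, C8, C5, C10, C3, C11, C1. C9 is a methyl carbon at one end and holds H9. C1 sits at the other end and carries the chlorine, and its neighbour C11 carries the trimethylsilyl group. The H9-C9 bond breaks and the H9-C1 bond forms. C9-C8, C5-C10 and C3-C11 each rise to a double bond, while C8-C5, C10-C3 and C11-C1 each drop to a single bond. Each side of the arrow has three carbon-carbon double bonds, shifted by one position. C1 ends up as a chloromethyl carbon on C11, and C9 ends up as the methylene end of a terminal vinyl group.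

As drawn, from left to right, this step is a [1,7]-sigmatropic hydrogen shift.

Back to the reasoning from the structures. The forecaster reasoned that the shift would be concerted, with a delocalised pi system along the carbon chain at the transition state. It argued that the barrier would be set mainly by two costs: twisting the triene into its helix and partly breaking a carbon-hydrogen bond. The forecaster thought the trimethylsilyl group on C11 would raise that cost slightly. The forecaster judged the reaction nearly thermoneutral, with a chloromethyl carbon and a terminal vinyl group replacing the chlorovinyl end. It concluded that the transition state should be close to symmetric, with the hydrogen roughly midway between the two ends. Both carbon-hydrogen bonds should then be stretched to a similar degree. It reasoned that H9-C9 would stay marginally the shorter of the two, with the methyl carbon-hydrogen bond as the one being broken and C1 as the slightly electron-poor end.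

What to check from here: how high is the climb, how long are the two bonds to H9 at the top, and how far has each bond come there?

Height of the climb. The level is ωB97M-V/def2-TZVP//B3LYP-D3(BJ)/def2-SVP in the gas phase and the energies are given in electronic energy, unless something else is named; a barrier is counted from the minimum at the reactant end of the path. The calculation gives a 26.6 kcal/mol barrier in electronic energy above the minimum at the reactant end of the path at ωB97M-V/def2-TZVP//B3LYP-D3(BJ)/def2-SVP in the gas phase. The blind forecast of 25.0 kcal/mol for the barrier in electronic energy above the minimum at the reactant end of the path at ωB97M-V/def2-TZVP//B3LYP-D3(BJ)/def2-SVP in the gas phase lies 1.6 kcal/mol under the calculated value and counts as a hit. Between the two ends of the path stands a 3.2 kcal/mol reaction energy in electronic energy between the minima at the two ends of the path at ωB97M-V/def2-TZVP//B3LYP-D3(BJ)/def2-SVP in the gas phase.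

On to the geometry, starting with the bond that breaks. The optimised structures have an H9-C9 distance of 1.10 Å at the reactant end of the path and an H9-C9 distance of 1.36 Å at the transition state. The forecast of 1.39 Å for H9-C9 is 0.03 Å longer than the calculated value and counts as a hit.

The other side of the hydrogen comes next. The saddle point has an H9-C1 distance of 1.35 Å. The forecast of 1.43 Å for H9-C1 is 0.08 Å longer than the calculated value and counts as a hit. H9-C1 at the transition state, 1.35 Å, and H9-C9, 1.36 Å, are about the same. The bond then settles at an H9-C1 distance of 1.10 Å at the product end of the path.

Next, the bonding itself. The bond orders are of Wiberg's kind, in the IAO basis and the charges are IAO charges, at B3LYP-D3(BJ)/def2-SVP. Around the migrating hydrogen, the calculation has H9-C1 with a bond order of 0.46 at the transition state and H9-C9 with a bond order of 0.45. The three chain bonds drawn single in the reactant carry C9-C8 with a bond order of 1.37, C5-C10 with a bond order of 1.42 and C3-C11 with a bond order of 1.43. The three drawn double there carry C8-C5 with a bond order of 1.44, C10-C3 with a bond order of 1.41 and C11-C1 with a bond order of 1.32.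

Then the progress of the two bonds to hydrogen. H9-C1 stands at 49% of its change in bond order, and H9-C9 stands at 52% of its change in bond order. The two forming and breaking bonds have made 51% of their change in bond order on average, with a synchronicity of 0.97 at the transition state. H9-C9 and H9-C1 are about equally far along at the transition state. Along the path the bonds change in one stage. The blind forecast that the transition state would be central holds: the saddle point is central.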